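Bonds to account for in `C[S@@:4](=O)[O:9][CH2:7][C:8](C1CC1)=[CH2:3]>>C[S@:4](=O)([CH2:3][C:8](C1CC1)=[CH2:7])=[O:9]`: C3-S4 forms and C7-O9 breaks. As drawn, from left to right, this step is a [2,3] rearrangement of an allyl sulfinate to an allyl sulfone. The reactant, `[CH2:3]=[C:8]([CH2:7][O:9][S@@:4](C)=O)C1CC1`, is a methanesulfinate ester: S4 carries a methyl group, an oxo oxygen and O9. O9 links S4 to the methylene carbon C7. C7 is joined to C8, and C8 carries a cyclopropyl group, a three-membered ring, and a double bond to the terminal methylene C3. In the product, `[CH2:7]=[C:8]([CH2:3][S:4](C)(=O)=[O:9])C1CC1`, sulfur has four substituents: the methyl group, C3 and two oxo oxygens, one of them O9. Note for later: the allyl unit is attached to sulfur through the other end now, the carbon that was the terminal end of the double bond in the reactant. C3-C8 drops to a single bond. C8-C7 rises to a double bond, which leaves C7 as the terminal methylene of the product. O9-S4 rises to a double bond. At the saddle point the reacting atoms S4, O9, C7, C8 and C3 form a ring of five atoms. The barriers told here are electronic energies, all at B3LYP-D3(BJ)/def2-SVP; every structure stays as optimised in the gas phase; a solvent model changes the energy alone; as its zero a barrier has the reactant at its lowest located minimum. This step's barrier stands at 33.0 kcal/mol in a conductor-like polarizable continuum model of acetonitrile and at 33.6 kcal/mol in the SMD (solvation model based on density) continuum model of acetonitrile, and the shift is +0.6 kcal/mol. Across the 96 steps counted in this class, this change of model moves the barrier by +0.5 kcal/mol in the median; +0.3 kcal/mol to +0.9 kcal/mol covers eight of ten steps; this step, itself counted, lies within that span. If a further step of this class is in question, to get the barrier in the SMD model of acetonitrile, add 0.5 kcal/mol to the one in the conductor-like model of acetonitrile; the margin that goes with the estimate is 0.4 kcal/mol, the farthest that the span runs from its median; the margin takes up the spread of the shift: how near a continuum model comes to a real solvent is another matter; more than half of the median shift is margin here (0.4 kcal/mol of 0.5 kcal/mol): the direction carries to a further step, the size much less so. For the step at hand, 33.0 kcal/mol plus 0.5 kcal/mol gives 33.5 kcal/mol; computed in the SMD model of acetonitrile, the barrier is 33.6 kcal/mol, a distance of 0.1 kcal/mol, inside the margin; had nothing been added, 0.6 kcal/mol would lie between the two.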